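`COC(=O)C[C@:5]1(c2ccccc2)[CH2:2][C:7](=O)[O:8]1`

Two groups sit on C5 in the reaction as drawn, a phenyl ring and a side chain in which one methylene carbon separates C5 from a methyl ester: `COC(=O)C[C@:5]1(c2ccccc2)[CH2:2][C:7](=O)[O:8]1>>COC(=O)C[C:5](c1ccccc1)=[CH2:2].O=[C:7]=[O:8]`. The step drawn here, read from left to right, is a loss of carbon dioxide from a beta-lactone ([2+2] cycloreversion to an alkene). The left side is a single molecule, `COC(=O)C[C@:5]1(c2ccccc2)[CH2:2][C:7](=O)[O:8]1`, with one stereocentre, C5. Its lactone ring has four members. Within that ring C5 carries the ring oxygen O8, and C2 is a methylene that stands next to the lactone carbonyl carbon C7. C5 holds no hydrogen, while C2 holds two. The right side is two molecules. One is the alkene `[CH2:2]=[C:5](CC(=O)OC)c1ccccc1`, with C5 as its substituted end and C2 as its methylene end, and the phenyl ring stands directly on the double bond. The other is carbon dioxide, `O=[C:7]=[O:8]`, made up of C7, O8 and the carbonyl oxygen of the lactone. Two bonds break: C2-C7 and C5-O8. These two cuts lie on opposite sides of the ring, and each product takes a two-atom stretch of it: C2 and C5 in the alkene, C7 and O8 in carbon dioxide. No pair of atoms that is unbonded on the left is bonded on the right. C2-C5 rises to a double bond, and O8-C7 rises to a double bond. The stereocentre at C5 is gone on the right, where that carbon has three neighbours. For both reaction energies the reactant side's energy is taken off the product side's: a difference between the separate, relaxed molecules of the two sides; the geometries, the harmonic frequencies and the energies all come from one level, B3LYP-D3(BJ)/def2-SVP in the gas phase; throughout this class one molecule becomes two; 298.15 K, every species an ideal gas at 1 atm. For this step the calculation gives a reaction energy of -7.1 kcal/mol in electronic energy and of -20.2 kcal/mol in free energy: its correction is -13.1 kcal/mol. By itself the entropy term is -11.6 kcal/mol: each of the two products has translation and rotation of its own, where the one reactant had a single share; beside the entropy term stands -1.5 kcal/mol of zero-point energy and thermal enthalpy. For the 8,144 computed steps of whatever class in which one molecule becomes two, the largest with 24 non-hydrogen atoms, the middle one of the corrections is -15.1 kcal/mol; four in five stay between -17.1 kcal/mol and -13.3 kcal/mol; so a step of no known class is estimated by its electronic reaction energy less 15.1 kcal/mol, with 2.0 kcal/mol as the margin. That margin comes from the steps counted, most of which lose a small molecule, and does not hold for every class: many steps that split a molecule take off about 18 kcal/mol. Counting this class alone, 172 steps give a median correction of -13.4 kcal/mol, four in five between -14.3 kcal/mol and -13.1 kcal/mol; this step lies at the upper end of that range. For a further step of the class: take 13.4 kcal/mol off its electronic reaction energy to obtain the one in free energy; margin 0.9 kcal/mol (how far that range reaches from its median); it is the correction's spread that the margin measures: how accurate the reaction energy is at this level is another matter. For this step the coarser estimate is -22.2 kcal/mol, the computed value -20.2 kcal/mol: 2.0 kcal/mol away, inside the coarser rule's margin of 2.0 kcal/mol. With the class's median instead, -7.1 kcal/mol less 13.4 kcal/mol makes -20.5 kcal/mol, 0.3 kcal/mol away from the computed -20.2 kcal/mol, inside the class's margin of 0.9 kcal/mol; of the two the class's rule lands nearer.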